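A: Both reactants, `C[C:6]1=[CH:7][C:1](=O)[C@:2]1(C)c1ccncc1` and `CC[C@@:2]1(C)[C:1](=O)[CH:7]=[C:6]1C`, are four-membered rings. Each has a carbonyl at C1, a hydrogen on C7, a methyl on C6 and a methyl on C2. The one difference is the second group on C2: a 4-pyridyl ring in one member, an ethyl group in the other.

B: Where does that place the change relative to the reacting atoms?

A: Directly on a reacting atom. C1-C2 breaks, and the ring opens. C1-C7 and C6-C2 each rise to a double bond, while C7-C6 drops to a single bond.

B: What would one expect from the structures alone?

A: The forecaster reasoned that C2 would take on partial positive or radical-like character as the bond stretched. It expected a group able to delocalize this character into a pi system to lower the barrier. The forecaster reasoned that the 4-pyridyl ring could offer such conjugation and the saturated ethyl group could not. The forecaster expected the 4-pyridyl member to have the lower barrier and guessed a size for the gap. Unless something else is named, an energy here is an electronic energy at ωB97M-V/def2-TZVP on geometries from B3LYP-D3(BJ)/def2-SVP in the gas phase, and a barrier is counted from the minimum at the reactant end of the path. On the order of the two members, the blind forecast that the 4-pyridyl member would have the lower barrier holds: the barrier in electronic energy above the minimum at the reactant end of the path at ωB97M-V/def2-TZVP//B3LYP-D3(BJ)/def2-SVP in the gas phase for the 4-pyridyl member, 29.4 kcal/mol, is lower than that for the ethyl member, 32.9 kcal/mol. Turning to the size of the gap, the blind forecast of 2.5 kcal/mol for the gap by which the 4-pyridyl member would lie below the other, both barriers taken in electronic energy above the minimum at the reactant end of the path at ωB97M-V/def2-TZVP//B3LYP-D3(BJ)/def2-SVP in the gas phase, came out 1.0 kcal/mol too small, which counts as a hit.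

B: Stated as one difference between the members?

A: The barrier in electronic energy above the minimum at the reactant end of the path at ωB97M-V/def2-TZVP//B3LYP-D3(BJ)/def2-SVP in the gas phase of the 4-pyridyl member lies 3.5 kcal/mol below that of the ethyl member.

B: Then to the transition states. The group sits on C2, and C2 is one end of the breaking bond. How long is C1-C2 in each?

A: In the optimised structures, C1-C2 at the transition state of the 4-pyridyl member, 2.17 Å, is longer than that bond at the transition state of the ethyl member, 2.12 Å.

B: And how far has that bond come in bond order?

A: By bond order is meant the Wiberg bond order in the IAO basis, at B3LYP-D3(BJ)/def2-SVP. For the same bond, the share of its change in bond order that C1-C2 has made at the transition state of the ethyl member, 59%, and that at the transition state of the 4-pyridyl member, 63%, are about the same.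

B: Where along the path does each transition state stand?

A: The transition state of the 4-pyridyl member is late, and the transition state of the ethyl member is central.

B: What about the far end of the step, the open-chain products?

A: The reaction energy in electronic energy between the minima at the two ends of the path at ωB97M-V/def2-TZVP//B3LYP-D3(BJ)/def2-SVP in the gas phase for the ethyl member, 4.4 kcal/mol, is higher than that for the 4-pyridyl member, 2.2 kcal/mol.

B: One more check: what do the barriers look like at the level used for the geometries?

A: The calculation has a barrier for the 4-pyridyl member of 24.7 kcal/mol in electronic energy above the minimum at the reactant end of the path at B3LYP-D3(BJ)/def2-SVP in the gas phase. For the other member it comes to a barrier for the ethyl member of 29.8 kcal/mol in electronic energy above the minimum at the reactant end of the path at B3LYP-D3(BJ)/def2-SVP in the gas phase.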